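In the step `c1cc([C:4]#[CH:6])ccn1.C[S:9][OH:8]>>C[S@:9]([C:4](c1ccncc1)=[CH2:6])=[O:8]`, the bonds C6-H8 and C4-S9 form and O8-H8 breaks. Reading the two sides atom by atom, H8 starts on O8 and ends on C6, the terminal carbon of the alkyne. S9 starts with a methyl group and O8 as its neighbours, keeps both, and gains C4, the alkyne carbon that carries the pyridine ring. C6-C4 is drawn triple on the left and double on the right, O8-S9 goes from single to double, and C6 ends as a methylene end. As drawn, from left to right, this step is a syn addition of a sulfenic acid to an alkyne over five centres, giving the vinyl sulfoxide.

The saddle point of this step and the minima on both sides were optimised at B3LYP-D3(BJ)/def2-SVP, and each further level here is a single point on those structures. How high does the saddle point stand at the level of the geometry? What does a change of level do to that height, and how far does the height differ from one level to the next? The drawn structures give no energy, and the answers have to come from the calculation. The setting, unless another is named: electronic energy, B3LYP-D3(BJ)/def2-SVP, the gas phase, with a barrier measured from the separated molecules.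

Three further levels stand beside the geometry's own, and the shift comes first for each of them. The level with another functional and another basis set opens the series: from B3LYP-D3(BJ)/def2-SVP to M06-2X/6-31G(d)//B3LYP-D3(BJ)/def2-SVP the barrier, counted from the separated molecules, rises by 6.1 kcal/mol; both barriers are in electronic energy in the gas phase. Next are two levels that share a functional and differ in basis set. For the first of these, from B3LYP-D3(BJ)/def2-SVP to ωB97X-D/def2-SVP//B3LYP-D3(BJ)/def2-SVP the barrier, counted from the separated molecules, rises by 5.2 kcal/mol; both barriers are in electronic energy in the gas phase. For the second, from B3LYP-D3(BJ)/def2-SVP to ωB97X-D/def2-TZVP//B3LYP-D3(BJ)/def2-SVP the barrier, counted from the separated molecules, rises by 6.3 kcal/mol; both barriers are in electronic energy in the gas phase.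

Now the barriers themselves, in the same order of levels, all for this one saddle point. The number to start from is a barrier of 6.1 kcal/mol at B3LYP-D3(BJ)/def2-SVP in the gas phase, in electronic energy, above the separated molecules. On the unchanged structures, the next level has a barrier of 12.2 kcal/mol at M06-2X/6-31G(d)//B3LYP-D3(BJ)/def2-SVP in the gas phase, in electronic energy, above the separated molecules. The series continues with a barrier of 11.3 kcal/mol at ωB97X-D/def2-SVP//B3LYP-D3(BJ)/def2-SVP in the gas phase, in electronic energy, above the separated molecules. Its last member is a barrier of 12.4 kcal/mol at ωB97X-D/def2-TZVP//B3LYP-D3(BJ)/def2-SVP in the gas phase, in electronic energy, above the separated molecules.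

The step ends at `C=C(c1ccncc1)[S@@](C)=O`, and one question remains: how does the energy of this product stand against that of `C#Cc1ccncc1` and `CSO`, level by level? The geometry's own level comes first, with a -27.0 kcal/mol reaction energy at B3LYP-D3(BJ)/def2-SVP in the gas phase, in electronic energy, between the separate, relaxed molecules of the two sides. In the second place stands a -26.6 kcal/mol reaction energy at M06-2X/6-31G(d)//B3LYP-D3(BJ)/def2-SVP in the gas phase, in electronic energy, between the separate, relaxed molecules of the two sides. The third place has a -25.8 kcal/mol reaction energy at ωB97X-D/def2-SVP//B3LYP-D3(BJ)/def2-SVP in the gas phase, in electronic energy, between the separate, relaxed molecules of the two sides. The series ends with a -32.6 kcal/mol reaction energy at ωB97X-D/def2-TZVP//B3LYP-D3(BJ)/def2-SVP in the gas phase, in electronic energy, between the separate, relaxed molecules of the two sides.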